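`[CH:6]#[N+:4][CH2-:5].CC/[CH:8]=[CH:9]/[N+](=O)[O-]>>CC[C@@H:8]1[CH2:5][N:4]=[CH:6][C@H:9]1[N+](=O)[O-]`

`[CH:6]#[N+:4][CH2-:5].O=[N+]([O-])/[CH:9]=[CH:8]/C(F)(F)F>>O=[N+]([O-])[C@H:9]1[CH:6]=[N:4][CH2:5][C@@H:8]1C(F)(F)F`

One class holds both reactions shown: taken from left to right as drawn, either one is a 1,3-dipolar cycloaddition of a nitrile ylide to an alkene.

The ethyl member and the trifluoromethyl member differ in one group, the one on C8: an ethyl group in the ethyl member, a trifluoromethyl group in the trifluoromethyl member. On the left-hand side of each stand two molecules. One is the nitrile ylide, a chain of C6, N4 and C5, with a triple bond from the terminal C6 to N4, a formal positive charge on N4 and a formal negative charge on C5. The other is an alkene, C8 doubly bonded to C9, with a nitro group on C9. On the right-hand side of each stands one molecule with a five-membered ring. In both members the right-hand side has two bonds that the left-hand side lacks: C6-C9 forms and C5-C8 forms. C9-C8 drops to a single bond. The triple bond at N4 stands as a double bond on the right, and the two formal charges of the chain are gone. No pair of atoms bonded on the left is parted on the right. The changed group sits directly on C8, an atom whose bonds change, on both sides of the reaction.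

The four numbers rest on the structures optimised at B3LYP-D3(BJ)/def2-SVP, on which the harmonic frequencies are computed at the same level; lower means further towards the negative; at 1.0 kcal/mol or less apart, two reaction energies are too close to call; neither the level nor the medium changes: each number is a reaction energy at B3LYP-D3(BJ)/def2-SVP in the gas phase; for both members the reaction energy is taken between the separate, relaxed molecules of the two sides, right-hand side less left-hand side; zero-point correction means adding, for each molecule, the energy that its harmonic vibrations keep at absolute zero.

In electronic energy the ethyl member shows a reaction energy of -68.7 kcal/mol, the trifluoromethyl member one of -76.4 kcal/mol; the difference comes to 7.7 kcal/mol, and the lower value belongs to the trifluoromethyl member.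

The reaction energies in the zero-point-corrected energy are -62.4 kcal/mol (the ethyl member) and -70.1 kcal/mol (the trifluoromethyl member): the trifluoromethyl member is lower in reaction energy by 7.7 kcal/mol.

The difference, the trifluoromethyl member's reaction energy less the ethyl member's, is what a formal exchange would cost or give: the trifluoromethyl member's reaction forwards together with the ethyl member's backwards.

On going from electronic energy to the zero-point-corrected energy the reaction energy of the ethyl member shifts by +6.3 kcal/mol, the one of the trifluoromethyl member by +6.3 kcal/mol: the difference stays at -7.7 kcal/mol, the same to the tenth.

Within the class (328 counted pairs from 315 reactions), this change of the kind of energy shifts a reaction energy by 6.1 kcal/mol and the difference within a pair by 0.2 kcal/mol, median sizes; in eight pairs out of ten the difference changes by at most 0.4 kcal/mol; ranking is possible in electronic energy for 225 pairs: in the zero-point-corrected energy the ranking comes out the same in 219, opposite in none, too close to call in 6; the pairs counted for the class include this pair.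

Looking ahead to the next pair of this class, the difference in the zero-point-corrected energy can be put equal to the one in electronic energy, a rule that is off by 0.4 kcal/mol or less eight times out of ten; the ranking is kept in 219 of 225 ranked pairs; a difference changes by 0.2 kcal/mol in the median, a reaction energy on its own shifts by 6.1 kcal/mol: at least twice as much; the counts compare one setting with the other and give no verdict on the harmonic treatment.

The rule holds exactly here: the difference is the same to the tenth at both settings; the ranking is the same both times: the trifluoromethyl member lies lower in electronic energy and in the zero-point-corrected energy.

How often such an estimate holds was counted on some computed cases of the class; for further cases it may hold less often.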